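`C[Se@:4](=[O:7])[C:3]1(C)CC[CH2:5]1`

The question is what the two elimination paths open to `C[Se@@:4](=[O:7])[C:3]1([CH3:9])CCC1` look like, and how high the barrier of each one stands.

The molecule holds a ring of four carbon atoms. Selenium, Se4, carries a methyl group, the oxygen O7 and the ring carbon C3. Besides Se4, C3 bears the methyl carbon C9 and two ring carbons, and one of these ring carbons is the methylene carbon C5. C9 carries three hydrogens, among them H9. C5 carries two, among them H5. Read along the bonds, O7 is linked through Se4 and C3 to C9, and by the same route to C5. These two carbons are the neighbours that can give up a hydrogen.

The methyl hydrogen path is drawn as `C[Se@@:4](=[O:7])[C:3]1([CH3:9])CCC1>>C[Se:4][OH:7].C1C[C:3](=[CH2:9])C1`. Here H9-O7 forms, H9-C9 breaks, C3-Se4 breaks, Se4-O7 drops to a single bond and C9-C3 rises to a double bond. The methylene hydrogen path is drawn as `C[Se@:4](=[O:7])[C:3]1(C)CC[CH2:5]1>>C[Se:4][OH:7].C[C:3]1=[CH:5]CC1`. Here H5-O7 forms, H5-C5 breaks, C3-Se4 breaks, Se4-O7 drops to a single bond and C5-C3 rises to a double bond. The reactants drawn for the two paths are mirror images, and either enantiomer can take either path. Each path is a single reaction step from the reactant to two separate molecules. Both release `C[Se:4][OH:7]`, in which Se4 keeps its methyl group and O7 now bears a hydrogen. The hydrocarbon left behind is `[CH2:9]=[C:3]1CCC1`, with the double bond outside the ring, or `C[C:3]1=[CH:5]CC1`, with the double bond inside it. The paths share the loss of C3-Se4 and differ in the carbon that gives up a hydrogen.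

The forecaster reasoned that the methyl group could rotate freely and that one of its hydrogens could always line up with the carbon-selenium bond. The forecaster thought that the ring would fix the position of H5. The forecaster argued that a double bond inside the ring would force two ring carbons toward planar geometry and squeeze their angles. The forecaster judged that a double bond outside the ring would leave the ring geometry nearly unchanged. The forecaster expected that the methyl hydrogen path would have the lower barrier.

Energies are given in electronic energy at ωB97M-V/def2-TZVP//B3LYP-D3(BJ)/def2-SVP in the gas phase and a barrier is counted from the reactant at its lowest located minimum, unless something else is named. The blind forecast that the methyl hydrogen path would have the lower barrier does not hold: the barrier in electronic energy above the reactant at its lowest located minimum at ωB97M-V/def2-TZVP//B3LYP-D3(BJ)/def2-SVP in the gas phase on the methylene hydrogen path, 29.2 kcal/mol, and that on the methyl hydrogen path, 28.7 kcal/mol, are about the same.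

The transition states come next, and with them the bonds to the moving hydrogen. By bond order is meant the Wiberg bond order in the IAO basis, at B3LYP-D3(BJ)/def2-SVP. On the path through C9, the two bonds to read are those of H9: H9-O7 has made 45% of its change in bond order at the transition state of the methyl hydrogen path, and H9-C9 has made 46% of its change in bond order. H9-C9 and H9-O7 are about equally far along at the transition state of the methyl hydrogen path. On the path through C5, the same reading goes to the two bonds of H5: H5-O7 has made 47% of its change in bond order at the transition state of the methylene hydrogen path, and H5-C5 has made 49% of its change in bond order. H5-C5 and H5-O7 are about equally far along at the transition state of the methylene hydrogen path.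

Where does each transition state stand on its own path? The transition state is central in both paths. Side by side, the two paths are about the same in the mean share of their change in bond order that the three forming and breaking bonds have made, the share of its change in bond order that C3-Se4 has made and the synchronicity, all at the transition state.

How far apart do the two barriers stand? In the calculation, the barrier in electronic energy above the reactant at its lowest located minimum at ωB97M-V/def2-TZVP//B3LYP-D3(BJ)/def2-SVP in the gas phase of the methyl hydrogen path and that of the methylene hydrogen path lie 0.5 kcal/mol apart, which counts as about the same. The methyl hydrogen path and the methylene hydrogen path lie too close to name a winner.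

The two product sides differ in the place of the double bond, and the calculation compares them directly: the reaction energy in electronic energy between the separate, relaxed molecules of the two sides at ωB97M-V/def2-TZVP//B3LYP-D3(BJ)/def2-SVP in the gas phase on the methylene hydrogen path, 6.3 kcal/mol, and that on the methyl hydrogen path, 6.5 kcal/mol, are about the same. Last come the barriers from the geometry calculations themselves: the barrier in electronic energy above the reactant at its lowest located minimum at B3LYP-D3(BJ)/def2-SVP in the gas phase on the methylene hydrogen path, 20.8 kcal/mol, and that on the methyl hydrogen path, 21.0 kcal/mol, are about the same.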